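The question is how high the barrier of the step `C[N:7]([CH2:2][CH:8]=[CH2:5])[C:3](Oc1ccccc1)=[CH2:4]>>C/[N:7]=[C:3](/Oc1ccccc1)[CH2:4][CH2:5][CH:8]=[CH2:2]` lies, how long the two bonds that form and break are at the transition state, and where along the path that transition state sits.

On seeing the structures, the forecaster reasoned that the product would gain a strong carbon-nitrogen double bond, so the step should be clearly downhill.

As drawn, from left to right, this step is a Claisen-type [3,3]-sigmatropic rearrangement of an allyl vinyl or allyl aryl ether, sulfide or amine.

Read off the drawing, the reactant has N7 joined to three carbons: the carbon of its methyl group, the allyl carbon C2 and the vinyl carbon C3. C3 also bears the phenoxy group and is doubly bonded to the methylene end C4. The allyl chain runs from C2 to C8, and C8 is doubly bonded to the methylene end C5. Following the bonds from C4 through C3, N7, C2 and C8 to C5 gives a chain of six atoms, and the two ends of that chain are the atoms that join. In the product C4-C5 is a new bond and N7-C2 is lost. C3-N7 rises to a double bond, and C2-C8 rises to a double bond. C4-C3 drops to a single bond, and C8-C5 drops to a single bond. The methyl group stays on N7, the phenoxy group stays on C3, and C2 becomes the methylene end of a terminal double bond.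

The forecaster argued that the nitrogen and the oxygen on C3 would make C4 a nucleophilic end and would lower the cost of loosening N7-C2. The forecaster assumed a loose, polarized transition state, on the probably mistaken ground that the nitrogen could stabilise positive character on its fragment and the allyl part could carry some anionic character; the usual Claisen polarity is the reverse, with the allyl part partly positive. It expected N7-C2 to be clearly stretched at the transition state. It also expected C4-C5 to be still fairly long at that point. The forecaster reasoned that a strongly downhill step should have its transition state early on the path. It concluded that the downhill drive and the donor substituents should keep the barrier down.

The calculation comes next, starting with the saddle point itself. The optimised transition state has a single imaginary frequency of 530i cm-1, and the path runs in one stage. The reacting atoms form a ring of six atoms there, and these atoms lie roughly as in the chair form of cyclohexane.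

Energies are the next matter. The setting, unless another is named: electronic energy, ωB97M-V/def2-TZVP//B3LYP-D3(BJ)/def2-SVP, the gas phase, with a barrier measured from the minimum at the reactant end of the path. Between the two ends of the step, the calculation places a reaction energy of -12.6 kcal/mol between the minima at the two ends of the path, in electronic energy at ωB97M-V/def2-TZVP//B3LYP-D3(BJ)/def2-SVP in the gas phase. For the climb to the saddle point, it arrives at a barrier that comes to 35.3 kcal/mol above the minimum at the reactant end of the path, in electronic energy at ωB97M-V/def2-TZVP//B3LYP-D3(BJ)/def2-SVP in the gas phase. The blind forecast of 23.0 kcal/mol for the barrier in electronic energy above the minimum at the reactant end of the path at ωB97M-V/def2-TZVP//B3LYP-D3(BJ)/def2-SVP in the gas phase lies 12.3 kcal/mol under the calculated value.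

The geometry of the two reacting bonds comes now. The breaking bond starts out as N7-C2 at 1.47 Å at the reactant end of the path, and the saddle point has N7-C2 at 1.96 Å at the transition state. The forecast of 1.98 Å for N7-C2 is 0.02 Å longer than the calculated value and counts as a hit. The path ends with C4-C5 at 1.55 Å at the product end of the path, and the saddle point has C4-C5 at 2.21 Å at the transition state. The forecast of 2.25 Å for C4-C5 is 0.04 Å longer than the calculated value and counts as a hit.

The place of the saddle point on the path turns on bond orders, and the bond orders are of Wiberg's kind, in the IAO basis and the charges are IAO charges, at B3LYP-D3(BJ)/def2-SVP. The two bonds that form and break appear at the saddle point as C4-C5 with a bond order of 0.40 at the transition state and N7-C2 with a bond order of 0.48. The same structure shows C3-N7 with a bond order of 1.39 and C2-C8 with a bond order of 1.39. Beside these it has C4-C3 with a bond order of 1.42 and C8-C5 with a bond order of 1.50. Counted against the two ends of the path, C4-C5 has made 40% of its change in bond order, and N7-C2 has made 50% of its change in bond order. In the motion across the saddle, of the stretching of the two forming and breaking bonds in the imaginary mode, C4-C5 makes up 40%, and of the stretching of the two forming and breaking bonds in the imaginary mode, N7-C2 makes up 60%. The two forming and breaking bonds have made 45% of their change in bond order on average at the transition state. As for the place of the saddle point on the path, the blind forecast that the transition state would be early does not hold: the transition state is central.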